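`O=CCC[CH2:5][OH:1]`

Two bonds have to break and one has to form: C5-H5 breaks, O1-H1 breaks, and H1-H5 forms. The starting molecule `O=CCC[CH2:5][OH:1]` carries an aldehyde group at one end of its carbon chain and a hydroxyl group at the other. C5 is the carbon that bears the hydroxyl oxygen O1, and H5 is one of the hydrogens on C5, while H1 is the hydrogen on O1. When both hydrogens leave as `[H][H]`, C5 and O1 each have a free valence, and O1-C5 rises to a double bond. The product `O=CCC[CH:5]=[O:1]` then holds an aldehyde group at each end of the chain. The distant aldehyde group of the reactant is drawn unchanged on both sides of the equation and takes no part in the list of changing bonds. At the saddle point the reacting atoms O1, C5, H5 and H1 form a ring of four atoms. All three changes of bonding belong to this single step.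

The structures of the saddle point and of the minima on both sides were optimised at B3LYP-D3(BJ)/def2-SVP, and the other levels are single points on these structures. How high is the barrier of this loss of hydrogen, and how does the number differ from level to level? As a convention, what follows is electronic energy at B3LYP-D3(BJ)/def2-SVP in the gas phase wherever nothing else is named, with each barrier counted from the minimum at the reactant end of the path. For the loss of H1 and H5 from the alcohol end, keeping the structures of the saddle point and of the minima on both sides as B3LYP-D3(BJ)/def2-SVP gave them, the barrier in electronic energy above the minimum at the reactant end of the path in the gas phase is 88.7 kcal/mol at B3LYP-D3(BJ)/def2-SVP, 92.0 kcal/mol at M06-2X/def2-TZVP and 90.5 kcal/mol at ωB97M-V/def2-TZVP.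

What does the step cost between its two ends? The geometry's own level yields a reaction energy of 19.7 kcal/mol in electronic energy between the minima at the two ends of the path at B3LYP-D3(BJ)/def2-SVP in the gas phase. The next level in the series has a reaction energy of 22.8 kcal/mol in electronic energy between the minima at the two ends of the path at M06-2X/def2-TZVP//B3LYP-D3(BJ)/def2-SVP in the gas phase. The third level has a reaction energy of 21.8 kcal/mol in electronic energy between the minima at the two ends of the path at ωB97M-V/def2-TZVP//B3LYP-D3(BJ)/def2-SVP in the gas phase.

There remain the shifts of the barrier against the geometry's own level. In electronic energy in the gas phase, the change from B3LYP-D3(BJ)/def2-SVP to M06-2X/def2-TZVP//B3LYP-D3(BJ)/def2-SVP raises the barrier, counted from the minimum at the reactant end of the path, by 3.2 kcal/mol. In electronic energy in the gas phase, the change from B3LYP-D3(BJ)/def2-SVP to ωB97M-V/def2-TZVP//B3LYP-D3(BJ)/def2-SVP raises the barrier, counted from the minimum at the reactant end of the path, by 1.8 kcal/mol.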